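`Cl[C:4]#[N+:3][O-:2].FC(F)(F)Oc1ccc([C:8]#[N:5])cc1>>FC(F)(F)Oc1ccc(-[c:8]2[o:2][n:3][c:4](Cl)[n:5]2)cc1`

`[CH:4]#[N+:3][O-:2].FC(F)(F)Oc1ccc([C:8]#[N:5])cc1>>FC(F)(F)Oc1ccc(-[c:8]2[o:2][n:3][cH:4][n:5]2)cc1`

One class holds both reactions shown: taken from left to right as drawn, either one is a 1,3-dipolar cycloaddition of a nitrile oxide to a cyano group.

Same in both the chloro member and the hydrogen member: one partner on the left-hand side, a benzene ring with the cyano group C8-N5 on one ring carbon and a trifluoromethoxy group on the ring carbon opposite. Beside it stands the nitrile oxide, the chain C4-N3-O2, with N3 formally positive and O2 formally negative. The right-hand side is one molecule, with a five-membered ring of C8, O2, N3, C4 and N5, attached through C8 to the benzene ring, and it carries no formal charges.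

Bond changes, told once for both: two bonds form, C4-N5 and O2-C8, and these two close the ring. No bond breaks outright. C4-N3 is triple on the left-hand side and double on the right-hand side, and N5-C8 is triple on the left-hand side and double on the right-hand side.

The one changed group sits on C4: a chlorine atom in the chloro member, a hydrogen atom in the hydrogen member. On the left-hand side it is attached to the end carbon of the nitrile oxide, directly on an atom whose bonds change. On the right-hand side it is attached to the same atom, now the ring carbon between N3 and N5. C4 is one end of the new bond C4-N5, and it is linked to C8 through N5 and to O2 through N3.

A reaction energy is, for both members, the difference between the separate, relaxed molecules of the two sides, left-hand side subtracted from right-hand side; in the solvent model no structure is relaxed again: reactants and products stand as optimised in the gas phase; the four reaction energies are electronic energies, computed at B3LYP-D3(BJ)/def2-SVP; lower means more negative or less positive, and a lower member is named only where the two differ by more than 1.0 kcal/mol.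

In the gas phase the reaction energy of the chloro member is -66.2 kcal/mol and that of the hydrogen member -57.7 kcal/mol; the two differ by 8.5 kcal/mol, with the chloro member the lower.

Taken in a conductor-like polarizable continuum model of toluene, the reaction energy is -64.1 kcal/mol in the chloro member's case and -55.4 kcal/mol in the hydrogen member's, so that the chloro member lies 8.7 kcal/mol lower.

The hydrogen member's reaction energy less the chloro member's equals the energy of an exchange on paper, in which the hydrogen member's reaction runs forwards and the chloro member's backwards.

The chloro member's reaction energy shifts by +2.1 kcal/mol between the gas phase and the conductor-like model of toluene; the hydrogen member's shifts by +2.3 kcal/mol; that takes the difference from +8.5 kcal/mol to +8.7 kcal/mol: a change of 0.2 kcal/mol.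

In this class, where 60 pairs of 45 reactions are counted, the median shift of a reaction energy is 1.9 kcal/mol in size, the median change of a difference 0.4 kcal/mol; eight in ten differences change by 0.6 kcal/mol or less; of 39 pairs with a lower member in the gas phase, that member is still the lower in the conductor-like model of toluene in 37, the other one in none, and the call is too close in 2; the pairs counted for the class include this pair.

In the case of one more pair from this class, estimate the difference in the conductor-like model of toluene by the one in the gas phase; eight times out of ten the two lie within 0.6 kcal/mol; of the 39 ranked pairs the ranking survives in 37; single reaction energies are shifted at least twice as much, 1.9 kcal/mol against 0.4 kcal/mol in the median; the counts compare one setting with the other and give no verdict on the continuum model.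

In this pair the difference changes by 0.2 kcal/mol, within the rule's 0.6 kcal/mol; the chloro member stays the lower member, in the gas phase and in the conductor-like model of toluene.

How often such an estimate holds was counted on some computed cases of the class; for further cases it may hold less often.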